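Read the drawing first, `CC(C)[N+:3](C)([O-:5])[C:1](C)(C)C>>CC(C)[N:3](C)[O:5][C:1](C)(C)C`: N3 carries four groups, namely a methyl group, an isopropyl group, the oxygen O5 and a tert-butyl group attached through its central carbon C1. The class of this step gathers steps that start from one molecule, drawn from a public data set and recomputed alike, in each of which, as here, a carbon-oxygen bond forms and a carbon-nitrogen bond breaks. The class takes in which changing bonds share an atom and leaves out all else in a structure; in size the members go up to 10 non-hydrogen atoms.

The starting molecule is an amine oxide built from eight carbons, N3 and O5. N3 bears the formal plus charge and O5 the formal minus charge, so the two charges stand on neighbouring atoms and the molecule as a whole is neutral. O5 has a single bond to N3, no other partner and no hydrogen. C1 is a quaternary carbon: its four partners are three methyl groups and N3, and it carries no hydrogen. N3 has no hydrogen either. The carbon on N3 from the isopropyl group carries one hydrogen and two methyl groups.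

Two bonds change, and C1 stands in both of them. C1-N3 breaks and C1-O5 forms, so the tert-butyl group passes from nitrogen to oxygen in the same step. One molecule goes in and one isomer comes out, and neither structure holds a ring. New in the product, a hydroxylamine ether, is the C1-O5 bond: O5 now bears C1 beside N3, N3 bears three groups, and no formal charge remains on either atom.

The geometries come from B3LYP-D3(BJ)/def2-SVP; the barriers, electronic energies in the gas phase, count from the minimum at the reactant end of the path. At B3LYP/def2-SVP this step's barrier is 48.0 kcal/mol, at B3LYP-D3(BJ)/def2-SVP 49.7 kcal/mol: a move by +1.7 kcal/mol. The 145 steps of its class computed alike show +0.8 kcal/mol in the median for that change, eight of ten between +0.2 kcal/mol and +1.2 kcal/mol: this step lies over the upper end of that span. What carries over to a next step computed alike is the barrier at B3LYP/def2-SVP plus the class's median, with an allowance of 0.6 kcal/mol, as an estimate of the barrier at B3LYP-D3(BJ)/def2-SVP: the sum lay that near in eight of ten or more of the steps counted. Taken as it is, this step's barrier at B3LYP/def2-SVP misses the one at B3LYP-D3(BJ)/def2-SVP by 1.7 kcal/mol; with the median added it reads 48.8 kcal/mol and misses by 0.9 kcal/mol: outside the allowance. This step belongs to the 145 steps counted.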